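We begin with the rings: a benzene ring fused to a pyridone ring, with a pyridine ring attached to that core through an amide, all of it drawn as `n1(c([c:4]([C:1]([N:7]([c:3]2ncccc2)[CH3:6])=[O:5])[c:2](c2cc(SC)ccc21)O)=O)C`, compound P. The benzene ring carries a methylthio group and the pyridone ring a methyl on its nitrogen, a ring carbonyl and a hydroxy group on C2; the neighbouring C4 holds the amide carbon C1, and N7 bears the methyl C6 and the pyridine carbon C3. Beside it we write `c1c(c(-c2cocn2)ccc1Nc1ncc(-[c:13]2[c:11]([N:12]([C:9](CO)=[O:8])[CH3:10])cccc2)o1)OC`, compound Q, a chain of rings: a benzene ring with a methoxy group and an oxazole, an amino bridge to a second oxazole, and a last benzene ring whose C13 holds that oxazole while the neighbouring C11 holds N12. OrbMol v2 (a neural network potential) gave energies and structures. We read the moving part from the drawings first. In each the step is a turn around the carbon-nitrogen bond of an N-aryl amide. Alike at the axis are the carbonyl and the methyl on nitrogen, C6 in compound P and C10 in compound Q. Different at the axis are the acyl substituents, the ring carbon C4 on C1 against a hydroxymethyl group on C9, and the aryl groups, a pyridine ring on N7 against a benzene ring on N12 with its oxazole on the neighbouring carbon. The molecules differ in more than the groups beside the axis. We take compound P first. The measure is gas-phase electronic energy, from the starting form. We find a 9.9 kcal/mol barrier for compound P and a barrier of 8.6 kcal/mol for the way back of compound P. One starting conformer of each molecule was followed. At the outset C6 of compound P stands on the side of O5, and at the finish C3 does. What does the axis do at the top? At the top C1-N7 of compound P comes to 1.41 Å; it is 1.36 Å at the outset and 1.36 Å at the finish. At the outset the torsion O5-C1-N7-C6 of compound P is about 10°, at the top 104°, at the finish about 155°; at the top the torsion O5-C1-N7-C3 of compound P comes to -97°; it is about -160° at the outset and about -15° at the finish. At the top both groups on N7 of compound P lean away from O5, one on each face of the carbonyl plane. The sum of the three bond angles at N7 of compound P is 359° at the outset, about 355° at the top and 359° at the finish. The group joined through C4-C1 of compound P turns as well: the twist about C4-C1 (zero when flat) of compound P goes from about 25° at the outset to about 0° at the top and to about 25° at the finish. The group joined through N7-C3 of compound P turns as well. The second minimum of compound P sits 1.3 kcal/mol above the first. The potential imitates ωB97M-V in def2-TZVPD. Now we turn to the hydroxymethyl amide on the board. At the outset C10 of compound Q stands on the side of O8, and at the finish C11 does. We locate a saddle point 18.7 kcal/mol above the start for compound Q and a barrier of 15.1 kcal/mol for the way back of compound Q. At the top C9-N12 of compound Q comes to 1.43 Å; it is 1.36 Å at the outset and 1.36 Å at the finish. The dihedral angle O8-C9-N12-C10 of compound Q reads 71° at the top, against about 0° at the outset and about 175° at the finish. The dihedral angle O8-C9-N12-C11 of compound Q goes from about 175° at the outset to -61° at the top and to about 5° at the finish. At the top both groups on N12 of compound Q lean toward O8, one on each face of the carbonyl plane. At the outset the angle sum at N12 of compound Q is 360°, at the top about 340°, at the finish 359°. C9-O8 of compound Q moves from 1.22 Å through 1.20 Å at the top to 1.22 Å. The tilt about C11-N12, counted from flat, of compound Q goes from about 90° at the outset to about 90° at the top and to about 75° at the finish. The step of compound Q ends 3.6 kcal/mol above its start. Each molecule has one computed saddle point here, and others may exist. We set the two climbs side by side on the board. Compound P passes over a barrier 8.8 kcal/mol lower than that of compound Q.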